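Start with what sits on the reacting atoms. The diazoalkane `CC[CH:8]=[N+:6]=[N-:2]` has its carbon terminus C8 carrying an ethyl group and a hydrogen, N6 in the middle, and N2 as the bare nitrogen terminus. The alkyne `C[C:1]#[C:7]C1CCC1` has a methyl group on C1 and a cyclobutyl group on C7. Two different groups on the alkyne means two ways to line the partners up, and that is the whole fork.

Path 2 is `CC[CH:8]=[N+:6]=[N-:2].C[C:1]#[C:7]C1CCC1>>CC[C@H:8]1[N:6]=[N:2][C:1](C)=[C:7]1C1CCC1`: C8-C7 forms and N2-C1 forms. In its product `CC[C@H:8]1[N:6]=[N:2][C:1](C)=[C:7]1C1CCC1` the cyclobutyl-bearing ring carbon sits next to C8, and the methyl-bearing ring carbon sits next to N2. Path 1 is `CC[CH:8]=[N+:6]=[N-:2].C[C:1]#[C:7]C1CCC1>>CC[C@@H:8]1[N:6]=[N:2][C:7](C2CCC2)=[C:1]1C`: C8-C1 forms and N2-C7 forms. Its product `CC[C@@H:8]1[N:6]=[N:2][C:7](C2CCC2)=[C:1]1C` has the two groups swapped, with methyl on the carbon beside C8 and cyclobutyl on the carbon beside N2. Either way two bonds form, a ring of five atoms closes, C1-C7 drops from a triple to a double bond, and C8-N6 drops to a single bond.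

The forecaster reasoned that the two alkyl groups would push about the same electron density into the triple bond. It thought that size would separate the paths instead. The forecaster judged that the cyclobutyl group would take up much more room than the methyl group. On path 2 the cyclobutyl group would be pressed against the ethyl group on C8. On path 1 only the methyl group would have to sit beside that ethyl group. The forecaster expected that path 1 would have the lower barrier.

The level is ωB97M-V/def2-TZVP//B3LYP-D3(BJ)/def2-SVP in the gas phase, the energies are given in electronic energy and a barrier is counted from the separated molecules, unless something else is named. On the two barriers: the blind forecast that path 1 would have the lower barrier does not hold: the barrier in electronic energy above the separated molecules at ωB97M-V/def2-TZVP//B3LYP-D3(BJ)/def2-SVP in the gas phase on path 2, 16.0 kcal/mol, and that on path 1, 16.8 kcal/mol, are about the same.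

Now the two saddle points, where the reacting atoms form a ring of five atoms on each path. The optimised structure on path 2 has 2.27 Å for C8-C7 and 2.32 Å for N2-C1 at the transition state of path 2. Path 1 shows 2.26 Å for C8-C1 and 2.34 Å for N2-C7 at the transition state of path 1.

A definition for later reading: by bond order is meant the Wiberg bond order in the IAO basis, at B3LYP-D3(BJ)/def2-SVP. Comparing the progress of the forming bonds, the two paths are about the same in the mean share of their change in bond order that the two forming bonds have made and the synchronicity, all at the transition state. As for position along the path, the transition state is early in both paths.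

Back to the barriers, set directly side by side: the barrier in electronic energy above the separated molecules at ωB97M-V/def2-TZVP//B3LYP-D3(BJ)/def2-SVP in the gas phase of path 1 and that of path 2 lie 0.8 kcal/mol apart, which counts as about the same. Path 2 and path 1 lie too close to name a winner.

At the far end of each path sit the two ring products: the reaction energy in electronic energy between the separate, relaxed molecules of the two sides at ωB97M-V/def2-TZVP//B3LYP-D3(BJ)/def2-SVP in the gas phase on path 2, -58.0 kcal/mol, and that on path 1, -58.9 kcal/mol, are about the same.

Last, the same pair of saddle points at the geometry's own level: the barrier in electronic energy above the separated molecules at B3LYP-D3(BJ)/def2-SVP in the gas phase on path 2, 12.8 kcal/mol, and that on path 1, 13.5 kcal/mol, are about the same.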